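`C[N:3](N)/[N:7]=[C:6](/N)[C:4](=O)O`

The carboxyl carbon C4 sits directly on C6, which also bears an amino group and is joined by a double bond to the nitrogen N7. N7 in turn is bonded to N3, and N3 carries a methyl and an amino group. The step as drawn is `C[N:3](N)/[N:7]=[C:6](/N)[C:4](=O)O>>C[N:3](N)[C:4](=O)O.N[C:6]#[N:7]`. Reading the two sides against each other, N3 ends up on C4, so the new bond N3-C4 forms. C4-C6 breaks and N3-N7 breaks. C6-N7 rises to a triple bond, the cyano group of the second product, with its amino group still on C6. The first product keeps the methyl and amino groups on N3 and now has the carboxyl carbon C4 on that same nitrogen. N3, N7, C6 and C4 are the reacting atoms, and at the transition state they form a ring of four atoms.

From the structures one would expect the lone pair of N3 to reach the carbonyl carbon C4 through that four-membered arrangement. The forecaster reasoned that an amine nitrogen adding to a carboxyl carbonyl can begin its attack while no bond is seriously broken. N3-C4 should therefore change before C4-C6, which would lengthen only in response. The forecaster expected the four-membered cyclic geometry and the pyramidalizing carbonyl carbon to set the height of the barrier. The forecaster expected the driving force of the new carbon-nitrogen triple bond to arrive only past the transition state. The transition state would then be central, with N3-C4 largely made and C4-C6 stretched but still uncleaved. The path should run in two stages through that one transition state, with the addition of N3 to C4 building a tetrahedral centre and the collapse of C4-C6 and N3-N7 releasing the two products.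

The path can now be followed from the reactant end to the product end. Three bonds are the ones to watch along it: N3-C4, C4-C6 and N3-N7. For everything that comes next, energies are given in electronic energy at B3LYP-D3(BJ)/def2-SVP in the gas phase, unless something else is named, and a barrier is counted from the minimum at the reactant end of the path. Alongside the lengths stand bond orders, and bond orders are Wiberg bond orders in the IAO basis. How far apart do N3 and C4 stand near the opening of the stretch in which the bonds change, and what do the two bonds to be lost look like there? 1% into the stretch of the path in which the bonds change, the electronic energy at B3LYP-D3(BJ)/def2-SVP in the gas phase stands at 8.4 kcal/mol above the minimum at the reactant end of the path; N3-C4 is 2.14 Å long (bond order 0.18), C4-C6 is 1.52 Å long (0.90), N3-N7 is 1.47 Å long (0.94).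

Attention now moves up the climb to the saddle point, the structure with the ring of four atoms. Where on the path does it stand? The transition state lies at 77% of the stretch of the path in which the bonds change. The blind forecast that the transition state would be central holds: judged by how far the bond changes have come, the transition state is central. The same three bonds can be read again close to the saddle point. 75% into the stretch of the path in which the bonds change, the electronic energy at B3LYP-D3(BJ)/def2-SVP in the gas phase stands at 54.2 kcal/mol above the minimum at the reactant end of the path; N3-C4 is 1.57 Å long (bond order 0.77), C4-C6 is 1.71 Å long (0.61), N3-N7 is 2.21 Å long (0.39). The point at 75% of that stretch is not the path's end: its energy stands 79.3 kcal/mol above the minimum at the product end of the path. The step has a -25.1 kcal/mol reaction energy in electronic energy between the minima at the two ends of the path at B3LYP-D3(BJ)/def2-SVP in the gas phase.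

How high is the saddle point above the reactant end? The calculation gives a barrier in electronic energy above the minimum at the reactant end of the path at B3LYP-D3(BJ)/def2-SVP in the gas phase that comes to 54.5 kcal/mol, and next to it stands a barrier in electronic energy above the minimum at the reactant end of the path at ωB97M-V/def2-TZVP//B3LYP-D3(BJ)/def2-SVP in the gas phase that comes to 61.2 kcal/mol. As for that height, the blind forecast of 45.0 kcal/mol for the barrier in electronic energy above the minimum at the reactant end of the path at B3LYP-D3(BJ)/def2-SVP in the gas phase was 9.5 kcal/mol too low.

Do the three bonds change together or one after the other? Each bond has its own mark on the stretch: N3-C4 reaches half of its change at 58% of the stretch of the path in which the bonds change, C4-C6 reaches half of its change at 79% of that stretch and N3-N7 reaches half of its change at 70% of that stretch. N3-C4 is further along than C4-C6 at the transition state. At the transition state, C4-C6 is less advanced than N3-N7, and N3-N7 and N3-C4 are about equally far along at the transition state. On the sequence of the two bonds, the blind forecast that N3-C4 would change before C4-C6 along the path has the numbers leaning for it: they put N3-C4 ahead, though not by enough on every measure for a firm call. The forecast that the path would run in two stages does not hold: the path runs in one stage.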